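I start with the step as drawn: `C1CC1[N+:1](=[CH2:3])[O-:6].C1COC(C[C:2]#[CH:4])O1>>C1COC(C[C:2]2=[CH:4][O:6][N:1](C3CC3)[CH2:3]2)O1`. Two new bonds have to be made: C3-C2 forms and O6-C4 forms. Nothing is drawn as breaking outright. C3-N1 drops to a single bond. C2-C4 is drawn triple on the left and double on the right. Now I place the atoms. C3 is the methylene carbon on N1, and O6 is the oxygen on N1. N1 also carries the cyclopropyl ring. C2 is the inner alkyne carbon, joined to the methylene group that leads to the ring with two oxygens. C4 is the terminal alkyne carbon with its hydrogen. So C3 goes to C2, and O6 goes to C4. The product ring runs C2, C4, O6, N1, C3 and back to C2.

The step drawn here, read from left to right, is a 1,3-dipolar cycloaddition of a nitrone to an alkyne.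

Now the word barrier. How high is it? From which starting point do I count it? How does the number move when I keep the geometries and change the level? What does a solvent model do to it? I take these in turn. I fix the setting, unless another is named: electronic energy, ωB97M-V/def2-TZVP//B3LYP-D3(BJ)/def2-SVP, the gas phase, with a barrier measured from the separated molecules.

For this saddle point the calculation gives a barrier of 14.0 kcal/mol in electronic energy above the separated molecules at ωB97M-V/def2-TZVP//B3LYP-D3(BJ)/def2-SVP in the gas phase. That is one zero. The two partners also form a complex at the reactant end of the path, and that minimum is a zero of its own. From that minimum, the step has a barrier of 20.1 kcal/mol in electronic energy above the complex of the two partners at ωB97M-V/def2-TZVP//B3LYP-D3(BJ)/def2-SVP in the gas phase. How far apart do the two zeros lie at the geometry's own level? Counted from the complex of the two partners the barrier in electronic energy at B3LYP-D3(BJ)/def2-SVP in the gas phase is 8.1 kcal/mol higher than counted from the separated molecules. One caution: in a basis of this size each partner borrows the other's basis functions once the two are close, which lowers the complex and the transition state by a few kcal/mol against the separated molecules (basis-set superposition).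

I turn to the level. I hold the structures fixed and swap only the method for the energy. The barrier in electronic energy above the separated molecules in the gas phase, always with the saddle point and the minima on both sides as optimised at B3LYP-D3(BJ)/def2-SVP, comes to 8.6 kcal/mol at B3LYP-D3(BJ)/def2-SVP, 8.5 kcal/mol at B3LYP-D3(BJ)/6-31G(d), 11.1 kcal/mol at M06-2X/6-31G(d), 14.4 kcal/mol at ωB97X-D/6-311+G(d,p) and 14.0 kcal/mol at ωB97M-V/def2-TZVP. Each of these I set against the geometry's own level. The first comparison keeps the functional. Going from B3LYP-D3(BJ)/def2-SVP to B3LYP-D3(BJ)/6-31G(d)//B3LYP-D3(BJ)/def2-SVP, in electronic energy in the gas phase, moves the barrier, counted from the separated molecules, by 0.1 kcal/mol: the two values count as about the same. The next two change it. Going from B3LYP-D3(BJ)/def2-SVP to M06-2X/6-31G(d)//B3LYP-D3(BJ)/def2-SVP, in electronic energy in the gas phase, raises the barrier, counted from the separated molecules, by 2.5 kcal/mol. Going from B3LYP-D3(BJ)/def2-SVP to ωB97X-D/6-311+G(d,p)//B3LYP-D3(BJ)/def2-SVP, in electronic energy in the gas phase, raises the barrier, counted from the separated molecules, by 5.8 kcal/mol.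

One question stays open: the medium. I go back to the geometry's own level and change nothing else. Two models of one solvent come next. At B3LYP-D3(BJ)/def2-SVP, in electronic energy, a conductor-like polarizable continuum model of acetonitrile in place of the gas phase raises the barrier, counted from the separated molecules, by 3.9 kcal/mol. At B3LYP-D3(BJ)/def2-SVP, in electronic energy, the SMD (solvation model based on density) continuum model of acetonitrile in place of the gas phase raises the barrier, counted from the separated molecules, by 3.4 kcal/mol. Then I take the same two kinds of model for the other solvent. At B3LYP-D3(BJ)/def2-SVP, in electronic energy, a conductor-like polarizable continuum model of toluene in place of the gas phase raises the barrier, counted from the separated molecules, by 2.1 kcal/mol. At B3LYP-D3(BJ)/def2-SVP, in electronic energy, the SMD (solvation model based on density) continuum model of toluene in place of the gas phase raises the barrier, counted from the separated molecules, by 2.0 kcal/mol.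

All that concerns the climb. Where does the step lead? The step has a reaction energy that comes to -41.5 kcal/mol in electronic energy between the minima at the two ends of the path at ωB97M-V/def2-TZVP//B3LYP-D3(BJ)/def2-SVP in the gas phase. It also has a reaction energy that comes to -39.6 kcal/mol in electronic energy between the minima at the two ends of the path at B3LYP-D3(BJ)/def2-SVP in the gas phase.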